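In `C[Si](C)(C)C[SiH2:1][CH2:5]/[CH:3]=[CH:7]/C>>C[Si](C)(C)C[SiH2:1][C@H:7](C)[CH:3]=[CH2:5]`, how long are the two bonds to Si1 at the saddle point, and how high does that point lie? The step drawn here, read from left to right, is a 1,3-silyl shift of an allylsilane. On the left, Si1 carries two hydrogens and a methylene group that links it to a trimethylsilyl group. Its fourth bond goes to C5, the methylene end of a three-carbon chain. C3 stands in the middle of that chain and is doubly bonded to C7, which bears a methyl group. On the right, Si1 is bonded to C7, and C3 is doubly bonded to C5, now a terminal methylene carbon. C7 then carries silicon, methyl, hydrogen and a vinyl group. Reading the two sides against each other, Si1-C5 breaks and Si1-C7 forms. C5-C3 rises to a double bond and C3-C7 drops to a single bond. Does all of this happen in one stage, or does an intermediate lie between the two ends? Along the path the bonds change in one stage. Bond orders are Wiberg bond orders in the IAO basis and charges are IAO charges, at B3LYP-D3(BJ)/def2-SVP. The two end structures have Si1-C5 measuring 1.90 Å at the reactant end of the path and Si1-C7 measuring 1.91 Å at the product end of the path. What has become of these bonds at the saddle point? Its optimised structure has 2.33 Å for Si1-C7 and 2.33 Å for Si1-C5 at the transition state. Their bond orders are Si1-C7 with a bond order of 0.27 and Si1-C5 with a bond order of 0.26. How far has each bond come along its own change? Si1-C7 has covered 29% of the way to its product bond order, and Si1-C5 has covered 73% of the way to its product bond order. Si1-C5 is further along than Si1-C7 at the transition state. Across the step, on average the two forming and breaking bonds stand at 51% of their change in bond order at the transition state, and the transition state is central. Inside the three-carbon chain, the saddle point shows C5-C3 with a bond order of 1.27 at the transition state and C3-C7 with a bond order of 1.30. What charge does the silicon atom carry on its way between the two carbons? The calculation places a charge of 0.79 e on Si1 at the reactant end of the path and a charge of 0.88 e on Si1 at the transition state. How high, then, is the climb? The level is ωB97M-V/def2-TZVP//B3LYP-D3(BJ)/def2-SVP in the gas phase and the energies are given in electronic energy, unless something else is named; a barrier is counted from the minimum at the reactant end of the path. The calculation gives a barrier of 47.4 kcal/mol in electronic energy above the minimum at the reactant end of the path at ωB97M-V/def2-TZVP//B3LYP-D3(BJ)/def2-SVP in the gas phase. Does a polar continuum alter that climb? Going from the gas phase to the SMD (solvation model based on density) continuum model of acetonitrile at B3LYP-D3(BJ)/def2-SVP, in electronic energy, moves the barrier, counted from the reactant at its lowest located minimum, by 0.1 kcal/mol, which counts as about the same. Where does the step end? The two ends of the path are separated by a reaction energy in electronic energy between the minima at the two ends of the path at ωB97M-V/def2-TZVP//B3LYP-D3(BJ)/def2-SVP in the gas phase that comes to 2.9 kcal/mol.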